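Across `CC(=O)N(C)C[CH2:5][N+:2]#[C-:1]>>CC(=O)N(C)C[CH2:5][C:1]#[N:2]`, the bond to be made is C5-C1 and the bond to be broken is C5-N2.

The step drawn here, read from left to right, is a rearrangement of an isocyanide to a nitrile.

What is the reactant? It is `CC(=O)N(C)C[CH2:5][N+:2]#[C-:1]`, an open chain with no ring anywhere in it. One end of the chain is a tertiary amide: the amide nitrogen bears an acetyl group, a methyl group and a link of two methylene carbons. The far carbon of that link is C5.

What sits at the reacting atoms? C5 bears two hydrogens and the other methylene carbon of the link, and its fourth bond goes to N2. N2 is joined to C5 on one side and to C1 on the other, by a triple bond to C1, and it carries a formal positive charge. C1 is the terminal atom of the molecule, bears nothing beyond N2, and carries a formal negative charge.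

Which parts of the molecule stay as drawn? The acetyl group, the methyl group, the amide nitrogen, the other methylene carbon and the two hydrogens on C5 keep all their bonds on both sides of the arrow. The triple bond between the two atoms at the end of the chain also appears on both sides.

What is new in the product? The product is `CC(=O)N(C)C[CH2:5][C:1]#[N:2]`. C5-C1 is the new bond, and C5-N2 is lost. C5 now bears C1, N2 is the terminal atom, and neither N2 nor C1 carries a formal charge.

Electronic energies in the gas phase, barriers from the reactant at its lowest located minimum; both levels on geometries from B3LYP-D3(BJ)/def2-SVP. -5.6 kcal/mol: by so much this step's barrier moves from B3LYP-D3(BJ)/def2-SVP, 43.2 kcal/mol, to ωB97M-V/def2-TZVP, 37.6 kcal/mol. Of its class 192 steps are computed alike: for them that move has a median of -5.0 kcal/mol, and eight of ten lie between -5.7 kcal/mol and -4.8 kcal/mol: this step lies inside that span. The barrier at B3LYP-D3(BJ)/def2-SVP with the class's median added came within 0.7 kcal/mol of the barrier at ωB97M-V/def2-TZVP in eight of ten or more of these steps: allow for as much on a next step of the class. This step's own sum, 38.2 kcal/mol, misses its barrier at ωB97M-V/def2-TZVP by 0.6 kcal/mol: within the allowance.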